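`C=C/[CH:2]=[N+:9](/C)[CH2-:3].FC(F)(F)[C:6]#[CH:8]>>C=C[C@H:2]1[N:9](C)[CH2:3][C:6](C(F)(F)F)=[CH:8]1`

`C=C/[CH:2]=[N+:9](/C)[CH2-:3].CO[C:6]#[CH:8]>>C=C[C@H:2]1[N:9](C)[CH2:3][C:6](OC)=[CH:8]1`

One class holds both reactions shown: taken from left to right as drawn, either one is a 1,3-dipolar cycloaddition of an azomethine ylide to an alkyne.

Both reactions have the same azomethine ylide on the left-hand side: an open chain in which C2, bearing a vinyl group, is doubly bonded to N9, which carries a methyl group and a formal positive charge, and N9 is bonded to C3, a methylene end with a formal negative charge. Its partner on that side is a terminal alkyne with the triple bond C8-C6, and C8 bears hydrogen. The right-hand side of each reaction is one neutral molecule, a five-membered ring running N9, C2, C8, C6, C3. That ring has two bonds the left-hand side lacks, C2-C8 and C3-C6. No bond between two atoms is gone: C2-N9 drops to a single bond, the triple bond C8-C6 drops to a double bond, and the formal charges on N9 and C3 are gone. The one group that is changed stands on C6, a carbon whose bonds change. In the trifluoromethyl member C6 carries the trifluoromethyl group, through its carbon, and in the methoxy member it carries the methoxy group, through its oxygen. On both sides of each reaction the group stands on C6, which on the right-hand side is the ring carbon joined to C3 and doubly bonded to C8.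

The same structures, those optimised at B3LYP-D3(BJ)/def2-SVP, are used at both levels; a reaction energy is, for both members, the difference between the separate, relaxed molecules of the two sides, left-hand side subtracted from right-hand side; which member has the lower, that is the more negative, reaction energy is said only for differences above 1.0 kcal/mol; only the level changes; the reaction energies stay electronic and in the gas phase.

For the reaction energy at B3LYP/def2-SVP the calculation returns -79.0 kcal/mol for the trifluoromethyl member and -81.2 kcal/mol for the methoxy member; the difference comes to 2.2 kcal/mol, and the lower value belongs to the methoxy member.

Taken at B3LYP-D3(BJ)/def2-SVP, the reaction energy is -85.4 kcal/mol in the trifluoromethyl member's case and -87.5 kcal/mol in the methoxy member's; the two differ by 2.1 kcal/mol, with the methoxy member the lower.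

Run the methoxy member's reaction forwards and the trifluoromethyl member's backwards, on paper: the energy of that exchange is the methoxy member's reaction energy less the trifluoromethyl member's.

Between B3LYP/def2-SVP and B3LYP-D3(BJ)/def2-SVP the shifts in reaction energy are -6.4 kcal/mol for the trifluoromethyl member, -6.3 kcal/mol for the methoxy member; the difference was -2.2 kcal/mol and becomes -2.1 kcal/mol: a change of 0.1 kcal/mol.

For 545 pairs from 374 reactions of the class, by size, reaction energies shift by 7.2 kcal/mol in the median and differences change by 0.6 kcal/mol; eight in ten differences change by no more than 1.1 kcal/mol; a lower member is named at B3LYP/def2-SVP in 483 pairs; at B3LYP-D3(BJ)/def2-SVP that member stays lower in 462, gives way in none, and the call is too close in 21; that count includes this pair.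

Looking ahead to the next pair of this class, take the difference as it stands at B3LYP/def2-SVP and use that value at B3LYP-D3(BJ)/def2-SVP: eight pairs out of ten stay within 1.1 kcal/mol; of the 483 ranked pairs the ranking survives in 462; one reaction energy alone shifts by 7.2 kcal/mol in the median, at least double the 0.6 kcal/mol of a difference; the 1.1 kcal/mol reflects how the differences scatter, not how accurate either level is.

This pair: a change of 0.1 kcal/mol in the difference, within the 1.1 kcal/mol that covers eight pairs in ten; and the methoxy member keeps the lower reaction energy from B3LYP/def2-SVP to B3LYP-D3(BJ)/def2-SVP.

How often such an estimate holds was counted on some computed cases of the class; for further cases it may hold less often.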